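`CN(C)C(=O)[N-:3]/[N+:5](C)=[N:9]/C.C[C:2]#[CH:4]>>CN(C)C(=O)[N:3]1[N:5](C)[N:9](C)[C:2](C)=[CH:4]1`

`CN(C)C(=O)[N-:3]/[N+:5](C)=[N:9]/C.FC(F)(F)[C:2]#[CH:4]>>CN(C)C(=O)[N:3]1[N:5](C)[N:9](C)[C:2](C(F)(F)F)=[CH:4]1`

One class holds both reactions shown: taken from left to right as drawn, either one is a 1,3-dipolar cycloaddition of an azimine to an alkyne.

A single group separates the two reactions: where the methyl member has a methyl group on C2, the trifluoromethyl member has a trifluoromethyl group. On the left-hand side of each stand two separate molecules. One is the same azimine in both members: an open chain of three nitrogens, N3, N5 and N9, with a negative formal charge on N3, a positive formal charge on N5, a double bond between N5 and N9, and a carbonyl group bearing a dimethylamino group on N3. The other is a terminal alkyne, with a triple bond between C2 and C4 and a hydrogen on C4. On the right-hand side of each stands one molecule, with a five-membered ring of N3, N5, N9, C2 and C4. Two bonds are new there, in both members: N9-C2 and N3-C4. Two multiple bonds of the left-hand side are gone: N9-N5 drops to a single bond, and the triple bond C2-C4 is now a double bond. The formal charges on N3 and N5 are gone as well. The changed group sits directly on an atom whose bonds change, C2, on both sides. On the left-hand side C2 is the alkyne carbon that carries it, and C4 is next to that atom; on the right-hand side C2 is a ring carbon joined to N9 and C4, and the group is a substituent of the ring.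

Structures are not part of the comparison: reactants and products are those of B3LYP-D3(BJ)/def2-SVP, and so are the harmonic frequencies; the level B3LYP-D3(BJ)/def2-SVP and the gas phase are common to the four reaction energies; lower means more negative or less positive, and a lower member is named only where the two differ by more than 1.0 kcal/mol; either member's reaction energy is a difference between the separate, relaxed molecules of the two sides: right-hand side less left-hand side; the zero-point-corrected energy of a molecule is its electronic energy together with what its harmonic vibrations hold at absolute zero. The reaction energies in electronic energy are -59.0 kcal/mol (the methyl member) and -64.8 kcal/mol (the trifluoromethyl member); the difference comes to 5.8 kcal/mol, and the lower value belongs to the trifluoromethyl member. The methyl member has a reaction energy of -54.5 kcal/mol in the zero-point-corrected energy, the trifluoromethyl member one of -60.7 kcal/mol: a difference of 6.2 kcal/mol, and the trifluoromethyl member lies lower. On paper, the trifluoromethyl member's reaction forwards and the methyl member's backwards add up to an exchange, whose energy is the trifluoromethyl member's reaction energy less the methyl member's. As the kind of energy changes, the methyl member's reaction energy shifts by +4.5 kcal/mol, the trifluoromethyl member's by +4.1 kcal/mol; that takes the difference from -5.8 kcal/mol to -6.2 kcal/mol: a change of 0.4 kcal/mol. From 377 reactions of this class 570 pairs were formed and counted: a reaction energy shifts by 4.0 kcal/mol in the median, a difference by 0.2 kcal/mol (sizes only); eight in ten differences change by 0.4 kcal/mol at most; a lower member is named in electronic energy in 447 pairs; in the zero-point-corrected energy that member stays lower in 431, gives way in none, and the call is too close in 16; that count includes this pair. Looking ahead to the next pair of this class, the difference in electronic energy is kept as the estimate in the zero-point-corrected energy, with 0.4 kcal/mol either way covering eight cases out of ten; in 431 of the 447 ranked pairs the lower member stays the same; for a single reaction energy the median shift is 4.0 kcal/mol, two times the difference's 0.2 kcal/mol or more; what is measured is the change of the kind of energy, not the error of the harmonic treatment. For this pair the rule is off by 0.4 kcal/mol, a miss within the 0.4 kcal/mol that covers eight pairs in ten; the ranking is the same both times: the trifluoromethyl member lies lower in electronic energy and in the zero-point-corrected energy.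

How often such an estimate holds was counted on some computed cases of the class; for further cases it may hold less often.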